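`C[Si:4](C)(c1ccc(C#N)cc1)[CH2:6][C:2]#[N:9]`

A: One change separates the two molecules: the group on Si4. The 4-cyanophenyl member reacts as drawn here, `C[Si:4](C)(c1ccc(C#N)cc1)[CH2:6][C:2]#[N:9]>>C[Si:4](C)(c1ccc(C#N)cc1)[N:9]=[C:2]=[CH2:6]`. The 2-furyl member is `C[Si](C)(CC#N)c1ccco1`.

B: What are the two groups?

A: One is a six-membered carbon ring bearing a cyano group, the other a five-membered ring holding an oxygen. The two methyl groups on silicon are common to both molecules.

B: And where does the varied group sit relative to the reacting atoms?

A: Directly on Si4, the atom at the centre of the change. Si4-C6 breaks and Si4-N9 forms. The silicon moves from the methylene carbon C6 to the nitrile nitrogen N9, and the product has a chain of cumulated double bonds from N9 through C2 to C6.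

B: How high is the barrier in each member, and how do those two bonds stand at the saddle point?

A: Energies come first: the setting, unless another is named: electronic energy, ωB97M-V/def2-TZVP//B3LYP-D3(BJ)/def2-SVP, the gas phase, with a barrier measured from the reactant at its lowest located minimum. In the calculation, going from the 2-furyl member to the 4-cyanophenyl member raises the barrier in electronic energy above the reactant at its lowest located minimum at ωB97M-V/def2-TZVP//B3LYP-D3(BJ)/def2-SVP in the gas phase by 1.1 kcal/mol, from 51.8 kcal/mol to 52.9 kcal/mol.

B: How long is Si4-C6, the bond that breaks at the atom carrying the group?

A: For the bonds and atoms, by bond order is meant the Wiberg bond order in the IAO basis, by charge the IAO charge, at B3LYP-D3(BJ)/def2-SVP. At the saddle points, Si4-C6 at the transition state of the 4-cyanophenyl member, 2.50 Å, is longer than that bond at the transition state of the 2-furyl member, 2.43 Å.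

B: And the forming bond, Si4-N9?

A: On the nitrogen side, Si4-N9 at the transition state of the 4-cyanophenyl member, 2.25 Å, is shorter than that bond at the transition state of the 2-furyl member, 2.29 Å.

B: How does each member balance its two bonds?

A: At the transition state of the 4-cyanophenyl member, Si4-C6 is further along than Si4-N9. For the furan ring, at the transition state of the 2-furyl member, Si4-N9 is less advanced than Si4-C6. Along the path, the transition state is central in both members.

B: What about the charges on the three reacting atoms?

A: In the calculation, the two members are about the same in the charge on Si4, the charge on C6 and the charge on N9, all at the transition state.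

B: Where does the step end?

A: At the far end of the path, the reaction energy in electronic energy between the reactant and the product, each at its lowest located minimum at ωB97M-V/def2-TZVP//B3LYP-D3(BJ)/def2-SVP in the gas phase for the 2-furyl member, 9.5 kcal/mol, and that for the 4-cyanophenyl member, 8.9 kcal/mol, are about the same.

B: And with energies taken from the geometry optimisation itself?

A: There, the barrier in electronic energy above the reactant at its lowest located minimum at B3LYP-D3(BJ)/def2-SVP in the gas phase for the 4-cyanophenyl member, 55.2 kcal/mol, is higher than that for the 2-furyl member, 54.1 kcal/mol.

B: Does the Si4-C6 distance at the transition state go along with the barrier?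

A: In this pair the lower barrier in electronic energy above the reactant at its lowest located minimum at ωB97M-V/def2-TZVP//B3LYP-D3(BJ)/def2-SVP in the gas phase goes with the shorter Si4-C6 distance at the transition state.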